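`CS[C:2]1=[C:6](C)[C@:5]2(C)[N:7]=[N:10][C@H:3]1[N:11]=[N:8]2`

C5 carries a methyl group and C3 carries one hydrogen, and these two carbons are the bridgeheads of the bicycle. Next to C5 stands C6, which has a methyl group of its own. Next to C3 stands C2, which has the methylthio group. C2 and C6 are joined by a double bond. Two azo bridges run between the bridgeheads: N7 and N10 on one side, with N7 on C5 and N10 on C3, and N8 and N11 on the other, with N8 on C5 and N11 on C3.

As drawn, the step is `CS[C:2]1=[C:6](C)[C@:5]2(C)[N:7]=[N:10][C@H:3]1[N:11]=[N:8]2>>CS[c:2]1[cH:3][n:10][n:7][c:5](C)[c:6]1C.[N:11]#[N:8]`. Two bonds break: C5-N8 and N11-C3. N8 and N11 leave as dinitrogen. The atoms C5, C6, C2, C3, N10 and N7 stay behind as a six-membered ring.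

As drawn, from left to right, this step is a retro-Diels-Alder loss of dinitrogen from the bicyclic adduct of an azine and an alkyne.

From these structures the forecaster reasoned that the departing dinitrogen and the ring left behind should make the step strongly downhill. The forecaster judged the height of the barrier from that driving force. The two breaking bonds were not expected to behave alike. The forecaster reasoned that a carbon-nitrogen bond at the quaternary carbon C5 should be weaker than the one at the methine carbon C3. It argued that the extra methyl group should support C5 during the loss of N8. The forecaster concluded that C5-N8 should lengthen ahead of N11-C3. Both bonds would pass through a single transition state with no intermediate in one smooth stage. It reasoned that so strongly downhill a step should reach its transition state early.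

Now to the calculation. Here the level is B3LYP-D3(BJ)/def2-SVP in the gas phase, energies are told in electronic energy and a barrier is measured from the minimum at the reactant end of the path, save where something else is named. Bond orders are Wiberg bond orders in the IAO basis.

Where on the way does the transition state lie? The transition state is reached at 16% of the stretch of the path in which the bonds change. The two bonds to read are C5-N8 and N11-C3: 16% of the way along the stretch of the path in which the bonds change, the electronic energy at B3LYP-D3(BJ)/def2-SVP in the gas phase lies 1.5 kcal/mol above the minimum at the reactant end of the path; C5-N8 measures 1.71 Å (bond order 0.67), N11-C3 measures 1.68 Å (0.71). On where the saddle point falls, the blind forecast that the transition state would be early holds: the two breaking bonds have made 24% of their change in bond order at the transition state, on average: by that measure (under 40% early, over 60% late) it is early; where it lies on the way, in per cent of the stretch, is another measure.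

Do C5-N8 and N11-C3 change one after the other or side by side? The blind forecast that C5-N8 would change before N11-C3 along the path does not hold: along the path C5-N8 and N11-C3 change together. C5-N8 reaches half of its change at 32% of the stretch of the path in which the bonds change, and N11-C3 reaches half of its change at 34% of that stretch. The blind forecast that the path would run in one stage holds: along the path the bonds change in one stage.

How high is the climb to the transition state? The calculation gives a barrier that comes to 2.6 kcal/mol above the minimum at the reactant end of the path, in electronic energy at ωB97M-V/def2-TZVP//B3LYP-D3(BJ)/def2-SVP in the gas phase. The path's own profile has a barrier that comes to 1.5 kcal/mol above the minimum at the reactant end of the path, in electronic energy at B3LYP-D3(BJ)/def2-SVP in the gas phase. For that last number, the blind forecast of 18.0 kcal/mol for the barrier in electronic energy above the minimum at the reactant end of the path at B3LYP-D3(BJ)/def2-SVP in the gas phase proved 16.5 kcal/mol too high.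

Then turn back to C5-N8 and N11-C3: 95% of the way along the stretch of the path in which the bonds change, the electronic energy at B3LYP-D3(BJ)/def2-SVP in the gas phase lies 40.9 kcal/mol below the minimum at the reactant end of the path; C5-N8 measures 2.40 Å (bond order 0.06), N11-C3 measures 2.43 Å (0.06). From the point at 95% of that stretch the energy has 19.9 kcal/mol yet to fall to the minimum at the product end of the path. Overall the step has a reaction energy that comes to -60.8 kcal/mol between the minima at the two ends of the path, in electronic energy at B3LYP-D3(BJ)/def2-SVP in the gas phase.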